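`C[C@@:2]1(C#N)[CH2:5][CH:4]=[N:9]1`

The reactant is a four-membered ring that holds one nitrogen atom. In it, C2 carries a methyl group and a cyano group, and it is bonded to N9 and to C5. With four different neighbours, C2 is a stereocentre as drawn. C5 is a methylene group, and C4 bears one hydrogen and is joined by a double bond to N9. N9 has only its two ring bonds, and neither side of the reaction shows a formal charge. Reactant and product hold the same atoms.

The step as drawn is `C[C@@:2]1(C#N)[CH2:5][CH:4]=[N:9]1>>C/[C:2](C#N)=[N:9]\[CH:4]=[CH2:5]`.

The step drawn here, read from left to right, is a four-electron ring opening of a 1-azetine.

Read from the two sides, C5-C2 breaks and the ring opens. C4-N9 drops to a single bond, N9-C2 rises to a double bond, and C5-C4 rises to a double bond. The methyl and cyano groups stay on C2, which in the product is the carbon of the new carbon-nitrogen double bond, and the stereocentre is gone. C4 and C5 stand as a vinyl group on N9. The drawing fixes these changes between the two ends of the path; it gives no heights and no positions along that path. Those belong to the calculation, and two conventions apply to all that comes.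

Barriers are counted from the minimum at the reactant end of the path; unless something else is named they are given in electronic energy, in the gas phase, at B3LYP-D3(BJ)/def2-SVP. By bond order is meant the Wiberg bond order in the IAO basis. The path has a single stage.

Where does the transition state lie? The transition state comes at 47% of the stretch of the path in which the bonds change. Judged by how far the bond change has come at the transition state, 47% (under 40% early, over 60% late), the transition state is central; the per cent of the stretch says where it lies on the way, which is another measure. The bond to look at in that structure is C5-C2, the one that breaks. 47% into the stretch of the path in which the bonds change, the electronic energy at B3LYP-D3(BJ)/def2-SVP in the gas phase stands at 34.7 kcal/mol above the minimum at the reactant end of the path; C5-C2 is 2.17 Å long (bond order 0.53).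

How high is the barrier of this ring opening? Computed, the step has a barrier of 34.7 kcal/mol in electronic energy above the minimum at the reactant end of the path at B3LYP-D3(BJ)/def2-SVP in the gas phase. Beside it stands a barrier of 40.2 kcal/mol in electronic energy above the minimum at the reactant end of the path at ωB97M-V/def2-TZVP//B3LYP-D3(BJ)/def2-SVP in the gas phase. Where does C5-C2 reach the midpoint of its change? C5-C2 reaches half of its change at 49% of the stretch of the path in which the bonds change.

Then the atoms to look at are C5 and C2 once more. 76% into the stretch of the path in which the bonds change, the electronic energy at B3LYP-D3(BJ)/def2-SVP in the gas phase stands at 25.5 kcal/mol above the minimum at the reactant end of the path; C5-C2 is 2.39 Å long (bond order 0.21). The point at 76% of that stretch is not the path's end: its energy stands 33.2 kcal/mol above the minimum at the product end of the path. For the step as a whole, the calculation arrives at a -7.7 kcal/mol reaction energy in electronic energy between the minima at the two ends of the path at B3LYP-D3(BJ)/def2-SVP in the gas phase.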